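`c1ccc(O/[CH:2]=[CH:5]/[CH2:9][O:8][C:3]#[N:1])cc1`

A: Start with the ring of six atoms at the saddle point: N1, C3, O8, C9, C5 and C2. The reaction as drawn is `c1ccc(O/[CH:2]=[CH:5]/[CH2:9][O:8][C:3]#[N:1])cc1>>c1ccc(O[C@H:2]([N:1]=[C:3]=[O:8])[CH:5]=[CH2:9])cc1`.

B: Read me the left side. What is attached to what?

A: A phenoxy oxygen stands on C2, C2 is double-bonded to C5, and C5 carries the methylene carbon C9. C9 holds O8, and O8 carries the cyano group, with C3 triple-bonded to N1.

B: And the right side?

A: C2 keeps the phenoxy oxygen and carries N1 as well. C5 and C9 make a vinyl end, and N1, C3 and O8 form an isocyanate, a chain of two double bonds.

B: Does anything leave the molecule?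

A: Nothing leaves: both sides hold the same atoms. O8-C9 breaks and N1-C2 forms. The oxygen end of the cyanate unit lets go of C9, and the nitrogen end takes C2 at the other terminus of the three-carbon chain.

B: That leaves four bonds that only change their order?

A: Yes. C3-O8 rises to a double bond and N1-C3 drops to a double bond. C9-C5 rises to a double bond and C5-C2 drops to a single bond.

B: Does the phenoxy group take part?

A: Its oxygen stays on C2 on both sides of the arrow, and no bond of the phenyl ring changes. C2, as drawn in the product, is a stereocentre bearing hydrogen, oxygen, nitrogen and the vinyl end.

B: So all of this happens in the same step, around that ring. How high is the barrier?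

A: No structure was relaxed in a solvent: each number there rests on single points at the gas-phase geometries and is set against the gas phase; energies are electronic, at B3LYP-D3(BJ)/def2-SVP, the barrier counted from the minimum at the reactant end of the path; 0.5 kcal/mol or less counts as about the same. The calculation finds a barrier of 9.0 kcal/mol in the gas phase.

B: For acetonitrile, the conductor-like model lowers the barrier by 2.5 kcal/mol; SMD lowers it by 2.9 kcal/mol.

A: For toluene, the conductor-like model lowers the barrier by 1.3 kcal/mol; SMD lowers it by 1.5 kcal/mol.

B: Acetonitrile leaves the barrier 1.2 kcal/mol below where toluene leaves it, both in the conductor-like model.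

A: By charge is meant the IAO charge. The labelled atoms are N1, C3 and O8 of the cyanate unit and C2, C5 and C9 of the three-carbon chain; at them N1-C2 forms, O8-C9 breaks, C3-O8 and C9-C5 rise to double bonds, N1-C3 drops to a double bond and C5-C2 drops to a single bond.

B: The labelled atoms bear 0.40 e more charge, whatever its sign, at the transition state than at the reactant end of the path. In every 100 steps computed alike whose labelled atoms bear over 0.10 e more charge, signs aside, at the transition state, acetonitrile in the conductor-like model lowers the barrier in 64, raises it in 16 and leaves it about the same in 20: this step belongs to the 64 with the lower barrier; in SMD acetonitrile lowers this step's barrier.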